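Student: Which bonds change in `C[C@@H](C1OCCO1)[CH:1]=[O+:5][BH-:8](C)C>>C[C@@H](C1OCCO1)[CH2:1][O:5][B:8](C)C`, and how far along its path does the saddle point of this step lie?

Tutor: Start with the bonds drawn as made and broken: H8-C1 forms and B8-H8 breaks. The step drawn here, read from left to right, is a hydride shift from boron to carbon in the Lewis adduct of a borane and a carbonyl compound. Now let us read the two sides atom by atom, from left to right.

On the left, B8 has four neighbours: O5, H8 and two methyl groups. It bears a formal negative charge. O5 bears a formal positive charge, with a single bond to B8 and a double bond to C1. Besides that double bond, C1 holds one hydrogen of its own and one carbon neighbour.

That neighbour is a stereocentre. It carries a methyl group, a hydrogen and a ring, attached through a ring carbon. The ring has five atoms, two oxygens and three carbons, and the carbon that holds the link to the stereocentre stands between the two oxygens. The other two ring carbons are methylene groups. So the group next to C1 is branched, and a cyclic acetal stands one carbon further out.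

On the right, the former H8 is bonded to C1, which now holds two hydrogens, and C1-O5 drops to a single bond. O5 has two single bonds, one to C1 and one to B8. B8 has three neighbours: O5 and the two methyl groups. Neither O5 nor B8 carries a formal charge any more, and the molecule as a whole is neutral on both sides.

Between O5 and B8 the drawing shows a single bond on both sides. The two methyl groups stay on B8 throughout. The stereocentre is drawn alike on both sides, and none of its bonds is among those drawn as made or broken. The ring is also drawn alike on both sides. In the drawing, then, H8 is the one atom that changes its partner: it leaves B8 and ends on C1, the carbon of the former double bond to O5.

A bond's progress is the share made of its change in Wiberg bond order from end to end of the path; the energies, electronic, in the gas phase, at B3LYP-D3(BJ)/def2-SVP, count from the minimum at the reactant end of the path. 13.5 kcal/mol up to the saddle point, -46.5 kcal/mol from end to end of the path. At the saddle point H8-C1 measures 1.93 Å (bond order 0.10) and B8-H8 measures 1.26 Å (bond order 0.80). There the two forming and breaking bonds have come 13% of their way on the mean; in its class, 238 steps computed alike, the median is 9% and eight of ten lie between 5% and 13%: this step lies at the upper edge of that span, within a point of its end. Cut in two at their median reaction energy, -37.7 kcal/mol, these steps part so: the more downhill half has its saddle points at a median of 11%, the other half at 8%: 3 points apart, the more downhill half the further along, but step by step the tie is weak (a correlation of -0.25 between reaction energy and progress; short of -0.50): in this class the two halves do not part clearly; this step is of the more downhill half. The 167 classes computed alike, cut in three by their median reaction energies: in the most downhill third (-107.9 kcal/mol to -35.0 kcal/mol) the classes' saddle points lie at a median of 26%, in the middle third at 39%, in the third at the uphill end (-7.8 kcal/mol to +38.4 kcal/mol) at 51%; this step's class, at -37.7 kcal/mol, is of the first third; for related steps textbooks know this direction, the more downhill the earlier the saddle point, as the Hammond postulate; inside this step's own class, as said, the halves do not show it. On a next step of this step's class allow for 4 points to either side of the class's median: eight of ten or more of its steps lie within that.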